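A: How high a barrier separates the isopropyl radical from the vinyl group of the substrate, and where does the step finish?

B: Draw the step for me.

A: As drawn, it is `n1c([CH:4]=[CH2:5])c(c(c2cccc(C(F)(F)F)c12)O)C(=O)Nc1nccs1.C[CH:2]C>>c12c(c(ccc2)C(F)(F)F)nc(c(c1O)C(Nc1sccn1)=O)[CH:4][CH2:5][CH:2](C)C`. As drawn, the step is an addition of a carbon radical to the methylene carbon of a vinyl arene.

B: Which bonds change?

A: One bond forms, C5-C2, joining the methylene carbon C5 to the radical carbon C2. As drawn, none breaks. C5-C4 turns into a single bond, and the product carries its radical centre on C4.

B: What sits on those atoms?

A: C5 bears two hydrogens beside its link to C4. C2 bears one hydrogen and two methyl groups. C4 bears one hydrogen and a ring carbon, and that ring carbon is bonded to the ring nitrogen and to the carbon holding the amide group.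

B: Two questions, then. How close are C5 and C2 in the transition state? And what has become of C5-C4 there?

A: The calculation yields C5-C2 measuring 2.38 Å in the transition structure, with a C5-C4 separation of 1.35 Å at the saddle point.

B: And C5-C4 on either side of that saddle point?

A: The optimised structures have C5-C4 of length 1.33 Å in the path's first minimum and C5-C4 measuring 1.48 Å at the end of the path. Beside them stands C5-C2 measuring 1.55 Å at the product end of the path.

B: Now the energies. What is the convention?

A: Here counting starts at the complex of the two partners, with gas-phase free energy (low modes after Grimme, 1 atm and 298 K). Both geometries and energies rest on OrbMol v2 (a neural network potential).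

B: How high is it, then?

A: The step faces a barrier that comes to 8.3 kcal/mol. One arrangement and conformer of the partners was followed, and a lower one is not ruled out.

B: And where does it finish?

A: Its balance is a reaction energy that comes to -23.9 kcal/mol from start to end of the path. The potential was fitted to ωB97M-V/def2-TZVPD.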